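`[CH2:3]=[S+:7][O-:8].C/[CH:4]=[CH:6]\c1cccc(C#N)c1`

Which bonds have to be made and broken among C3, S7, O8, C4 and C6? You read that from the drawing: `[CH2:3]=[S+:7][O-:8].C/[CH:4]=[CH:6]\c1cccc(C#N)c1>>C[C@H:4]1[CH2:3][S:7][O:8][C@H:6]1c1cccc(C#N)c1`. As drawn, from left to right, this step is a 1,3-dipolar cycloaddition of a sulfine (a thiocarbonyl oxide) to an alkene. What is new on the product side? C3-C4 forms, joining the methylene end of the sulfine to the alkene carbon with the methyl group. O8-C6 forms, joining the sulfine oxygen to the alkene carbon with the aromatic ring. And what is gone? The double bond between carbon and sulfur: C3-S7 drops to a single bond. The alkene double bond goes the same way: C4-C6 drops to a single bond. Now the molecules themselves. What does the left side hold? The sulfine has C3 as a methylene carbon, S7 with a formal positive charge and O8 with a formal negative charge. Its partner is a cis alkene: C4 carries a methyl group and a hydrogen, and C6 carries a hydrogen and a phenyl ring with a cyano group meta to C6. What stands on the right? A single uncharged molecule with a five-membered ring of C3, C4, C6, O8 and S7, in which sulfur is bonded to C3 and O8. C4 and C6 are both drawn as stereocentres. Reaction energies are differences between the separate, relaxed molecules of the two sides; the geometries come from B3LYP-D3(BJ)/def2-SVP and stay the same at both levels; the comparison is of electronic energies in the gas phase. The reaction energy of this step is -37.3 kcal/mol at B3LYP/def2-SVP, -44.7 kcal/mol at B3LYP-D3(BJ)/def2-SVP: the reaction energy shifts by -7.4 kcal/mol. Among the 512 steps counted for this class, the median shift is -9.6 kcal/mol and eight of ten fall between -11.6 kcal/mol and -7.4 kcal/mol; this step is among those counted and lies at the upper end of that span. On a further step of the class, the estimate of the reaction energy at B3LYP-D3(BJ)/def2-SVP is the value at B3LYP/def2-SVP less 9.6 kcal/mol, give or take 2.2 kcal/mol, that span's farthest reach from its median; that margin is on the change of level alone. For this step the rule yields -37.3 kcal/mol less 9.6 kcal/mol, that is -46.9 kcal/mol; the value computed at B3LYP-D3(BJ)/def2-SVP is -44.7 kcal/mol, 2.2 kcal/mol away, inside the margin. Oxidised sulfur needs a larger basis than def2-SVP. With the geometries unchanged, a better level, ωB97M-V/def2-TZVP, gives this step a reaction energy of -36.4 kcal/mol.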